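`[H]/N=C\[CH:4]1[CH:5]=[N:2][N:7]1C`

One bond has to break, C4-N7, and no new bond has to be made. The starting structure `[H]/N=C\[CH:4]1[CH:5]=[N:2][N:7]1C` is a ring of four members built from C4, C5, N2 and N7; N7 carries a methyl group and C4 carries the imine side chain. When C4-N7 breaks, the ring opens into the chain `[H]\N=C/[CH:4]=[CH:5]/[N:2]=[N:7]/C`. The remaining ring bonds are redrawn in the same step. C5-C4 rises to a double bond. C5-N2 drops to a single bond. N2-N7 rises to a double bond. The imine side chain on C4 keeps its own connectivity, and the methyl group stays on N7. At the saddle point the reacting atoms form a ring of four atoms.

The saddle point and the minima on both sides of it were optimised at B3LYP-D3(BJ)/def2-SVP in the gas phase; every other level enters as a single point on those structures. Two questions are open. How high is the barrier to this ring opening? By how much does that number move when the level is changed while the structures are kept? A convention for the energies comes before any of them: unless something else is named, an energy here is an electronic energy at B3LYP-D3(BJ)/def2-SVP in the gas phase, and a barrier is counted from the minimum at the reactant end of the path.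

The shifts are taken in turn, starting with the level that stands next to the geometry's own by name. According to the single points, going from B3LYP-D3(BJ)/def2-SVP to B3LYP/def2-SVP//B3LYP-D3(BJ)/def2-SVP, in electronic energy in the gas phase, moves the barrier, counted from the minimum at the reactant end of the path, by 0.4 kcal/mol, which counts as about the same. For the remaining level, going from B3LYP-D3(BJ)/def2-SVP to M06-2X/def2-TZVP//B3LYP-D3(BJ)/def2-SVP, in electronic energy in the gas phase, raises the barrier, counted from the minimum at the reactant end of the path, by 5.6 kcal/mol.

The barriers themselves come next, in the same order of levels: keeping the structures of the saddle point and of the minima on both sides as B3LYP-D3(BJ)/def2-SVP gave them, the barrier in electronic energy above the minimum at the reactant end of the path in the gas phase is 23.6 kcal/mol at B3LYP-D3(BJ)/def2-SVP, 23.2 kcal/mol at B3LYP/def2-SVP and 29.2 kcal/mol at M06-2X/def2-TZVP.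

What does the opening of the ring return between the two minima? The optimised structures yield a reaction energy in electronic energy between the minima at the two ends of the path at B3LYP-D3(BJ)/def2-SVP in the gas phase that comes to -13.8 kcal/mol. The next level in the series has a reaction energy in electronic energy between the minima at the two ends of the path at B3LYP/def2-SVP//B3LYP-D3(BJ)/def2-SVP in the gas phase that comes to -14.8 kcal/mol. The last single point leads to a reaction energy in electronic energy between the minima at the two ends of the path at M06-2X/def2-TZVP//B3LYP-D3(BJ)/def2-SVP in the gas phase that comes to -11.3 kcal/mol.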